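`Fc1c(F)c(F)c([N:1]=[N+:8]=[N-:7])c(F)c1F.CN(C)C(=O)[C:9]#[N:4]`

The structures show at once which groups sit on the reacting atoms: a pentafluorophenyl ring on N1 of the azide and a dimethylamide carbonyl on C9 of the cyano group, in `Fc1c(F)c(F)c([N:1]=[N+:8]=[N-:7])c(F)c1F.CN(C)C(=O)[C:9]#[N:4]>>CN(C)C(=O)[c:9]1[n:1](-c2c(F)c(F)c(F)c(F)c2F)[n:8][n:7][n:4]1`.

As drawn, from left to right, this step is a 1,3-dipolar cycloaddition of an organic azide to a cyano group.

Two molecules stand on the left. The first, `[N-:7]=[N+:8]=[N:1]c1c(F)c(F)c(F)c(F)c1F`, is pentafluorophenyl azide: its aryl ring carries five fluorine atoms, and the azide occupies the sixth position. Its chain of three nitrogen atoms runs N1, N8, N7, with the positive formal charge on N8 and the negative one on N7. The second, `CN(C)C(=O)[C:9]#[N:4]`, is an amide whose nitrogen bears two methyl groups and whose carbonyl carbon carries the cyano group. A triple bond joins C9 and N4 in this molecule, and N4 carries no substituent.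

One molecule stands on the right, `CN(C)C(=O)[c:9]1[n:4][n:7][n:8][n:1]1-c1c(F)c(F)c(F)c(F)c1F`. It contains a five-membered ring of one carbon and four nitrogen atoms, a tetrazole. Two bonds form: N1-C9 joins one end of the azide chain to the cyano carbon, and N7-N4 joins the other end to the cyano nitrogen. Of the two possible pairings of chain ends with cyano atoms, this drawing shows N1 with C9. No bond is drawn as broken, and no atom is lost: the azide gives the ring three nitrogen atoms, and the cyano group gives it one carbon and one nitrogen. The triple bond C9-N4 of the reactant is a ring bond of the product, which is drawn without formal charges. The pentafluorophenyl and dimethylamide groups end up on adjacent ring atoms.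

The geometries, the harmonic frequencies and the energies all come from one level, B3LYP-D3(BJ)/def2-SVP in the gas phase; both reaction energies are differences between the separate, relaxed molecules of the two sides, product side less reactant side; in this class two molecules become one; each species counts as an ideal gas at 1 atm, 298.15 K; what is called the entropy term is minus the temperature times the change of entropy: plus where entropy is lost, minus where it is gained. In electronic energy the reaction energy is -31.6 kcal/mol, in free energy -13.5 kcal/mol: this step's correction comes to +18.1 kcal/mol. By itself the entropy term is +15.1 kcal/mol: of two molecules' translation and rotation only one molecule's is left in the product; zero-point energy and thermal enthalpy make up the other +3.0 kcal/mol of the correction. For the 30,148 computed steps of whatever class in which two molecules become one, the largest with 28 non-hydrogen atoms, the middle one of the corrections is +18.1 kcal/mol; four in five stay between +16.0 kcal/mol and +19.8 kcal/mol; where no class is known, the rule by the count of molecules serves: add 18.1 kcal/mol to the electronic reaction energy and keep a margin of 2.1 kcal/mol. The margin is too narrow for some kinds of joining, though, whose correction is only about 15 kcal/mol. +17.5 kcal/mol is the median correction of 31 counted steps of this one class; four in five of them lie from +16.9 kcal/mol to +18.2 kcal/mol; this step's own correction lies inside that range. The class's rule gives a further step's reaction energy in free energy as its electronic reaction energy plus 17.5 kcal/mol, and its margin is 0.7 kcal/mol, that range's farthest reach from its median, which covers at least four in five of the counted steps; it is the correction's spread that the margin measures: how accurate the reaction energy is at this level is another matter. For this step the estimate by the count of molecules, -13.5 kcal/mol, meets the computed value to the tenth. With the class known, -31.6 kcal/mol plus 17.5 kcal/mol comes to -14.1 kcal/mol, which leaves 0.6 kcal/mol to the computed -13.5 kcal/mol, inside the class's margin of 0.7 kcal/mol; on this step the rule by the count of molecules is the closer of the two.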